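In `CC[C:3]1=[C:4](C)[N:8](C)[C:5](=[O:6])[C:1]1=O>>CC[C:3](/[C:4](C)=[N:8]/C)=[C:1]=O.[C-:5]#[O+:6]`, which bonds have to change, what do the reacting atoms carry, and how far along its path does the saddle point lie?

Start with the two bonds that have to be broken: N8-C5 and C5-C1. These are the two links that hold C5 in the ring, and with both gone C5 leaves with O6 as a molecule of its own. No new bond forms: every pair of labelled atoms bonded on the right is already bonded on the left.

The step drawn here, read from left to right, is a loss of carbon monoxide from a pyrrole-2,3-dione to an imidoylketene.

Now take the reactant, `CC[C:3]1=[C:4](C)[N:8](C)[C:5](=[O:6])[C:1]1=O`, atom by atom. It is a five-membered ring of one nitrogen and four carbons. Walk round it from the nitrogen. N8 carries a methyl group and is bonded to C4 and to C5. C4 carries a methyl group of its own and stands in a double bond to C3. C3 carries an ethyl group and is bonded to C1. C1 is a ketone carbon with an oxygen of its own, and it is bonded to C5. C5 holds O6 in a double bond, so N8, C5 and O6 make up an amide within the ring, and C1 and C5 are two carbonyl carbons bonded directly to each other. Each carbon of the C3-C4 double bond therefore bears an alkyl group, while C1 and C5 bear oxygen and nothing else beyond their ring bonds.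

On the right stand two molecules. The small one, `[C-:5]#[O+:6]`, is carbon monoxide, made of C5 and O6 alone. The other, `CCC(=C=O)/C(C)=N/C`, is the imidoylketene, an open chain.

Four further bonds change their order. N8-C4 rises to a double bond, and this is the imine end of the chain, with the methyl groups still on N8 and C4. C1-C3 rises to a double bond, and this is the ketene end, with C1 keeping its oxygen and C3 keeping its ethyl group. C3-C4 drops to a single bond and now links the ketene unit to the imine unit. C5-O6 rises to a triple bond in the carbon monoxide. Counting round the ring, all five of its bonds change: two break and three change their order, and the sixth changing bond, C5-O6, lies outside the ring.

At B3LYP-D3(BJ)/def2-SVP in the gas phase: electronic energies, counted from the minimum at the reactant end of the path; a bond's progress is the share made of its change in Wiberg bond order between the path's two ends. This step's barrier is 51.4 kcal/mol and its reaction energy +42.8 kcal/mol. At the saddle point N8-C5 measures 2.10 Å (bond order 0.31) and C5-C1 measures 2.36 Å (bond order 0.19). On the mean the two breaking bonds have come 76% of their way at the saddle point; the 193 steps of its class computed alike show a median of 74%, eight of ten between 72% and 77%: this step lies at the upper edge of that span, within a point of its end. Of these steps the half with a reaction energy of +37.8 kcal/mol or under has its saddle points at a median of 73%, the other half at 75%: in this class the bonds have come less far at the saddle points of the less uphill steps; this step is of the more uphill half. From class to class: of the 159 classes computed alike, the third whose median reaction energies are the most downhill (-108.0 kcal/mol to -34.6 kcal/mol) has its classes' saddle points at a median of 26%, the middle third 39%, the third at the uphill end (-9.5 kcal/mol to +38.3 kcal/mol) 51%; this step's class, at +37.8 kcal/mol, is of the last third; for related steps textbooks know this direction, the more downhill the earlier the saddle point, as the Hammond postulate. On a next step of this step's class allow for 3 points to either side of the class's median: eight of ten or more of its steps lie within that; less far the less uphill that next step is. On the same geometries the more reliable ωB97M-V/def2-TZVP gives this step a reaction energy of +33.9 kcal/mol. At ωB97M-V/def2-TZVP the median reaction energy for this step's class would be about +29 kcal/mol in place of +37.8 kcal/mol.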